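Put a methoxy group where an ethyl group sat on the nitroalkene: how high does the barrier come out for adding it across the pyrone ring? The ethyl member runs as `O=c1o[cH:4][cH:1][cH:8][cH:6]1.CC/[CH:9]=[CH:7]/[N+](=O)[O-]>>CC[C@H:9]1[C@H:4]2OC(=O)[C@H:6]([CH:8]=[CH:1]2)[C@@H:7]1[N+](=O)[O-]`. Two bonds form, C6-C7 and C4-C9, both to the ring `O=c1cccco1`, and C7-C9 drops to a single bond. The methoxy member takes `CO/[CH:9]=[CH:7]/[N+](=O)[O-]` as its partner, and the rest of the reaction is the same. The group that varies stands on C9, an atom that gains a bond, and C9 is directly bonded to C7, the carbon that carries the nitro group. What does the swap do to the barrier? What does it do to the charges at the transition state, on the carbon that carries the group and on the other reacting atoms?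

Take the barrier: energies are given in electronic energy at ωB97M-V/def2-TZVP//B3LYP-D3(BJ)/def2-SVP in the gas phase, unless something else is named, and a barrier is counted from the separated molecules. In the calculation, going from the ethyl member to the methoxy member raises the barrier in electronic energy above the separated molecules at ωB97M-V/def2-TZVP//B3LYP-D3(BJ)/def2-SVP in the gas phase by 4.8 kcal/mol, from 18.6 kcal/mol to 23.4 kcal/mol.

Now the transition states, where the charges are IAO charges and the bond orders are of Wiberg's kind, in the IAO basis, at B3LYP-D3(BJ)/def2-SVP. Start at C9, the atom with the varied group. The charge on C9 at the transition state of the ethyl member, -0.12 e, is more negative than that at the transition state of the methoxy member, 0.07 e. Across the forming C4-C9 bond sits C4: the ethyl member has a charge of 0.08 e on C4 at the transition state of the ethyl member, and the methoxy member has a charge of 0.06 e on C4 at the transition state of the methoxy member. Then C6-C7, from the ring end. The charge on C6 at the transition state of the ethyl member, -0.17 e, and that at the transition state of the methoxy member, -0.17 e, are about the same.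

How far have the two new bonds come? For the pair, the two forming bonds have made 41% of their change in bond order on average at the transition state of the ethyl member, and the two forming bonds have made 46% of their change in bond order on average at the transition state of the methoxy member. How evenly do they grow? The ethyl member has a synchronicity of 0.85 at the transition state of the ethyl member, and the methoxy member has a synchronicity of 0.90 at the transition state of the methoxy member. Along the path, the transition state is central in both members.

Where does the step end? Here the reaction energy in electronic energy between the separate, relaxed molecules of the two sides at ωB97M-V/def2-TZVP//B3LYP-D3(BJ)/def2-SVP in the gas phase for the ethyl member, -30.2 kcal/mol, is lower than that for the methoxy member, -24.9 kcal/mol. For a second reading of the barriers, the barrier in electronic energy above the separated molecules at B3LYP-D3(BJ)/def2-SVP in the gas phase for the ethyl member, 14.1 kcal/mol, is lower than that for the methoxy member, 19.2 kcal/mol.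

Back at the transition state, one atom remains: C7, which carries the nitro group. The charge on C7 at the transition state of the ethyl member, -0.10 e, is more positive than that at the transition state of the methoxy member, -0.14 e. Does the charge on C7 go along with the barrier here?

In this pair the lower barrier in electronic energy above the separated molecules at ωB97M-V/def2-TZVP//B3LYP-D3(BJ)/def2-SVP in the gas phase goes with the less negative charge on C7 at the transition state.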